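Put yourself in the forecaster's seat. You can see the structures, the bonds that change, the level and the medium, and you can see no number of the calculation. Here is the drawing: `c1c(-n2c(c(CCCC)c(O)c3c2ccc[n:6]3)=O)cccc1.[CH3:4][Br:7]>>c12c(c(CCCC)c(n(-c3ccccc3)c1ccc[n+:6]2[CH3:4])=O)O.[Br-:7]`. As drawn, the step is a substitution of halide by a pyridine-type nitrogen. Read the labels with me. N6 is the ring nitrogen and C4 is the methyl carbon of the bromomethane. N6-C4 forms and C4-Br7 breaks. On the left stand two neutral molecules, and on the right stand a cation and a bromide anion.

What would you reason from this alone? The forecaster reasoned that only the attraction within the ion pair would stabilise the developing charges. Bromide should be a good leaving group, and the methyl carbon should be open to attack. The ring nitrogen was thought to be only moderately nucleophilic. The forecaster expected the neighbouring hydroxyl group to tie up the N6 lone pair, and it reasoned that this would add a penalty. The large ring system should spread the positive charge, and that should offset part of the penalty. The forecaster weighed these items and guessed one figure for the barrier. The forecaster pictured a transition state close to the product side, with C4-Br7 strongly stretched and N6-C4 fairly short.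

Now to the calculation. Both geometries and energies come from the neural network potential OrbMol v2. Numbers mean gas-phase electronic energy, counted from the separate molecules, unless noted.

How high is the climb? The computation returns a barrier of 40.1 kcal/mol. The blind forecast of 27.0 kcal/mol for the barrier came out 13.1 kcal/mol too low. The path began from a single starting conformer.

What does the saddle point look like? Take the three reacting atoms: the computed structure has an angle N6-C4-Br7 of 180° in the transition state. GFN2-xTB yielded both the charges and the Wiberg bond orders. In those terms you find N6-C4 with a bond order of 0.44 in the transition state and C4-Br7 with a bond order of 0.50.

And the lengths? The product has N6-C4 measuring 1.48 Å at the product end, and the saddle point has an N6-C4 distance of 1.88 Å in the transition state. The guess of 1.98 Å for N6-C4 turned out 0.10 Å too long.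

Turn now to the bromine side. The reactant has C4-Br7 at 1.94 Å at the path's start, and the saddle point has C4-Br7 at 2.51 Å in the transition state. The guess of 2.47 Å for C4-Br7 ended up 0.04 Å too short. The potential stands in for ωB97M-V in def2-TZVPD.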